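`N#C[C:1]1=[N:8][C:4](=O)[NH:7]C1`

Two bonds carry this rearrangement: N7-C1 forms and N7-C4 breaks. Before trusting any picture of it, read the structures. The reactant `N#C[C:1]1=[N:8][C:4](=O)[NH:7]C1` is a five-membered ring. In it C1 bears the cyano group and is doubly bonded to N8. N8 is joined to the carbonyl carbon C4, C4 to N7, and N7 through a methylene group back to C1. The product `N#C[C:1]1([N:8]=[C:4]=O)C[NH:7]1` is a three-membered ring of C1, the methylene carbon and N7. C1 still carries the cyano group, and it now also holds N8 as the start of an isocyanate group.

So N7 gives up the carbonyl carbon and takes C1. Two further bonds go along in the drawing. C1-N8 drops to a single bond. C4-N8 rises to a double bond. The reacting atoms C1, N8, C4 and N7 form a ring of four atoms at the transition state.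

What has to be known? How high is the climb? Where on the path does the top lie? In how many stages do the bonds change? And where do N7-C1 and N7-C4 stand at chosen places on the way?

A yardstick for the bonds comes before any of this: bond orders are Wiberg bond orders in the IAO basis. The energies need a convention too: what follows is electronic energy at B3LYP-D3(BJ)/def2-SVP in the gas phase wherever nothing else is named, with each barrier counted from the minimum at the reactant end of the path.

On the stages, along the path the bonds change in one stage. Each of the two bonds at N7 has a place of its own on that path. In the calculation N7-C1 reaches half of its change at 38% of the stretch of the path in which the bonds change, and N7-C4 reaches half of its change at 48% of that stretch.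

Next, the position of the top. The computed path says that the transition state comes at 41% of that stretch. A sceptic asks for a second measure, one taken from the bonds themselves: judged by how far the bond changes have come, the transition state is central.

Now the height. The top of the path stands for a barrier of 71.9 kcal/mol in electronic energy above the minimum at the reactant end of the path at B3LYP-D3(BJ)/def2-SVP in the gas phase. One functional is one opinion. A second calculation on the same geometries returns a barrier of 70.9 kcal/mol in electronic energy above the minimum at the reactant end of the path at ωB97M-V/def2-TZVP//B3LYP-D3(BJ)/def2-SVP in the gas phase.

What does N7 look like just past the top, held between its old partner and its new one? The two distances and the two bond orders at N7 are the things to look at there: 50% into the stretch of the path in which the bonds change, the electronic energy at B3LYP-D3(BJ)/def2-SVP in the gas phase stands at 70.6 kcal/mol above the minimum at the reactant end of the path; N7-C1 is 1.71 Å long (bond order 0.67), N7-C4 is 1.71 Å long (0.56).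

From here the eye goes to the end of the stretch. Two things remain to be asked. What is left between N7 and the carbonyl carbon? And at what energy does the three-membered ring stand once it is closed? The calculation finds that 99% into that stretch the energy stands at 45.2 kcal/mol; N7-C1 is 1.48 Å long (bond order 0.92), N7-C4 is 2.15 Å long (0.10).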